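What catches the eye in `N#CCC/[C:6]([CH2:3]CC#N)=[O+:1]/[O-:7]>>N#CCC/[C:6](=[CH:3]\CC#N)[O:1][OH:7]` is that H3 leaves C3 and ends up on O7 within one molecule. As drawn, from left to right, this step is a 1,4-shift of a hydrogen from the syn alkyl group of a carbonyl oxide to its end oxygen. Read from the drawing, C6 carries two chains, each ending in a cyano group. O1 carries the formal positive charge and O7 the formal negative charge. O7 is bonded to O1, O1 to C6 and C6 to C3. H3-O7 forms and H3-C3 breaks. C3-C6 rises to a double bond, and C6-O1 drops to a single bond, which leaves a neutral hydroperoxide.

The forecaster pictured the negatively polarized O7 pulling H3 from C3 through a cyclic arrangement of atoms. The forecaster argued that a charge-separated oxide turning into a neutral, covalent molecule should release energy. The cyano group was mistakenly expected to make C3 a little less willing to release H3 to O7, though it withdraws electrons and so makes H3 more acidic. Its inductive pull should fade across the saturated carbons. The second arm on C6 should also stabilise the oxide slightly. The forecaster inferred a barrier nudged slightly upward from that of a plain alkyl chain. For the geometry, the forecaster expected H3 to stand roughly midway between C3 and O7. Both bonds to H3 should be stretched, with H3-C3 a bit longer than H3-O7. A downhill step should not have a late transition state. The strong carbon-hydrogen bond should keep it from being very early. The forecaster concluded that the transition state would be central.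

The calculation now takes over, and energy comes first. What follows is electronic energy at ωB97M-V/def2-TZVP on geometries from B3LYP-D3(BJ)/def2-SVP in the gas phase wherever nothing else is named, with each barrier counted from the minimum at the reactant end of the path. The step as a whole comes with a reaction energy in electronic energy between the minima at the two ends of the path at ωB97M-V/def2-TZVP//B3LYP-D3(BJ)/def2-SVP in the gas phase that comes to -20.8 kcal/mol. Going from the gas phase to a conductor-like polarizable continuum model of toluene at B3LYP-D3(BJ)/def2-SVP, in electronic energy, raises the barrier, counted from the reactant at its lowest located minimum, by 1.5 kcal/mol, and going from the gas phase to the SMD (solvation model based on density) continuum model of toluene at B3LYP-D3(BJ)/def2-SVP, in electronic energy, raises the barrier, counted from the reactant at its lowest located minimum, by 1.1 kcal/mol. Going from the gas phase to a conductor-like polarizable continuum model of acetonitrile at B3LYP-D3(BJ)/def2-SVP, in electronic energy, raises the barrier, counted from the reactant at its lowest located minimum, by 3.0 kcal/mol, and going from the gas phase to the SMD (solvation model based on density) continuum model of acetonitrile at B3LYP-D3(BJ)/def2-SVP, in electronic energy, raises the barrier, counted from the reactant at its lowest located minimum, by 2.5 kcal/mol. How high is the climb from the carbonyl oxide to the saddle point in the gas phase? The barrier in electronic energy above the minimum at the reactant end of the path in the gas phase, always with the saddle point and the minima on both sides as optimised at B3LYP-D3(BJ)/def2-SVP, comes to 14.7 kcal/mol at B3LYP-D3(BJ)/def2-SVP, 15.7 kcal/mol at M06-2X/6-311+G(d,p), 16.4 kcal/mol at M06-2X/6-31G(d), 14.5 kcal/mol at ωB97X-D/def2-SVP and 14.4 kcal/mol at ωB97M-V/def2-TZVP. The blind forecast of 18.0 kcal/mol for the barrier in electronic energy above the minimum at the reactant end of the path at ωB97M-V/def2-TZVP//B3LYP-D3(BJ)/def2-SVP in the gas phase lies 3.6 kcal/mol over the calculated value.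

Attention then moves from energies to the two bonds at H3. On the carbon side the calculation has H3-C3 at 1.11 Å at the reactant end of the path, then H3-C3 at 1.34 Å at the transition state. The forecast of 1.32 Å for H3-C3 is 0.02 Å shorter than the calculated value and counts as a hit. For the forming bond, the optimised structures hold H3-O7 at 0.97 Å at the product end of the path and H3-O7 at 1.37 Å at the transition state. The forecast of 1.27 Å for H3-O7 is 0.10 Å shorter than the calculated value and counts as a hit.

Bond orders offer a second look at the same structure. By bond order is meant the Wiberg bond order in the IAO basis, by charge the IAO charge, at B3LYP-D3(BJ)/def2-SVP. The two bonds at the migrating hydrogen appear as H3-O7 with a bond order of 0.37 at the transition state and H3-C3 with a bond order of 0.50. The carbon skeleton and its oxygen contribute C3-C6 with a bond order of 1.31 and C6-O1 with a bond order of 1.33. Three atoms in the reacting region can be followed by charge. The migrating atom goes from a charge of 0.18 e on H3 at the reactant end of the path to a charge of 0.25 e on H3 at the transition state. The end oxygen goes from a charge of -0.44 e on O7 at the reactant end of the path to a charge of -0.38 e on O7 at the transition state. The carbon that gives up the hydrogen goes from a charge of -0.27 e on C3 at the reactant end of the path to a charge of -0.33 e on C3 at the transition state.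

How far have the two bonds at H3 come? H3-O7 stands at 41% of its change in bond order, and H3-C3 stands at 44% of its change in bond order. The two forming and breaking bonds have made 43% of their change in bond order on average, with a synchronicity of 0.96 at the transition state. At the transition state, H3-C3 and H3-O7 are about equally far along. The path has a single stage. The blind forecast that the transition state would be central holds: this is a central transition state.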